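Start with what sits on the reacting atoms of `C=[C:2]([C:4](=O)O)/[C:1](N)=[N:5]/N`. C2 is an alkene carbon: a methylene end is double-bonded to it, and it also carries a carboxylic acid group, whose carbon is C4. C1, the neighbour of C2, bears an amino group and is double-bonded to N5. N5 in turn carries a second amino group, joined through a nitrogen-nitrogen single bond. Read along the backbone, C4, C2, C1 and N5 make a chain of four atoms, with the acid carbon at one end and the doubly bonded nitrogen at the other. The step as a whole is `C=[C:2]([C:4](=O)O)/[C:1](N)=[N:5]/N>>C=[C:2]=[C:1](N)[N:5](N)[C:4](=O)O`. By its class are meant the steps of two public data sets, computed anew, that share its pattern of bonds formed, broken and changed in order between the same elements. Here the carboxylic acid group passes from carbon to nitrogen, and the two ends of that chain become bonded. The C4-N5 bond forms and the C4-C2 bond breaks. C1-C2 rises to a double bond, and C1-N5 drops to a single bond. No hydrogen changes its atom, and reactant and product are isomers. The methylene end, both amino groups and the two oxygens on C4 stay attached where they were. What is new in `C=[C:2]=[C:1](N)[N:5](N)[C:4](=O)O` is the allene: C2 now has double bonds on both sides, one to the methylene end and one to C1, and N5 now bears the acid carbon alongside its amino group and C1. At the saddle point the reacting atoms C1, C2, N5 and C4 form a ring of four atoms. Gas phase, electronic energies, barriers from the minimum at the reactant end of the path; the geometries come from B3LYP-D3(BJ)/def2-SVP. This step's barrier is 55.3 kcal/mol at M06-2X/def2-TZVP and 54.0 kcal/mol at ωB97M-V/def2-TZVP: it moves by -1.3 kcal/mol. Over 282 steps of the class, computed alike, that change has a median of -0.1 kcal/mol; its middle eight tenths run from -0.8 kcal/mol to +1.0 kcal/mol: this step lies under the lower end of that span. A small median move, -0.1 kcal/mol: what counts on a next step of this class computed alike is the allowance, 1.1 kcal/mol around the barrier at M06-2X/def2-TZVP with the median added: it held in eight of ten or more of these steps. This step's own sum, 55.2 kcal/mol, misses its barrier at ωB97M-V/def2-TZVP by 1.2 kcal/mol: more than the allowance; taken as it is, the barrier at M06-2X/def2-TZVP misses that at ωB97M-V/def2-TZVP by 1.3 kcal/mol; this step is itself among the 282 steps counted.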